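`Clc1cccc([C:2]2=[CH:4][C@@H:1]([B:8]3OCCO3)[CH:6]=[CH:7]2)c1`

The drawn molecule contains a five-membered carbon ring with two double bonds and a five-membered dioxaborolane ring. The boron of the dioxaborolane, B8, sits on C1, the one saturated carbon of the carbon ring. C1 also carries one hydrogen and has the alkene carbons C4 and C6 as its ring neighbours. C4 is double-bonded to C2, which bears the meta-chlorophenyl group, and C6 is double-bonded to C7, which is joined to C2. The reaction as drawn is `Clc1cccc([C:2]2=[CH:4][C@@H:1]([B:8]3OCCO3)[CH:6]=[CH:7]2)c1>>Clc1cccc([C:2]2=[CH:7][C@H:6]([B:8]3OCCO3)[CH:1]=[CH:4]2)c1`. B8-C6 forms and B8-C1 breaks. Around the ring, C1-C4 rises to a double bond and C7-C2 rises to a double bond, while C6-C7 drops to a single bond and C2-C4 drops to a single bond.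

As drawn, from left to right, this step is a [1,5]-sigmatropic shift of a boryl group around a cyclopentadiene ring. The two sides of this step are mirror images of one molecule, which a drawing without stereo marks does not show: the step is degenerate.

From the structures, the empty p orbital on boron should let B8 bridge C1 and C6 in a three-centre arrangement. The forecaster reasoned that breaking and forming would be coupled as the boron slides over the C1-C6 edge. It concluded that the two bonds to boron would change together, in one stage with no intermediate. The forecaster expected near-symmetric energetics to place the transition state centrally, with the boron roughly equidistant from C1 and C6. The forecaster argued that donation from the dioxaborolane oxygens into boron would raise the barrier above that of a bare dialkylborane. The aryl group on C2 should slightly stabilise the delocalised ring pi system in the transition state.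

For the energies that follow, unless something else is named, barriers are counted from the minimum at the reactant end of the path and given in electronic energy, in the gas phase, at B3LYP-D3(BJ)/def2-SVP. The bond orders are of Wiberg's kind, in the IAO basis.

The bonds to watch are those from B8 to its two ring carbons, C6 and C1: the point at 1% of the stretch of the path in which the bonds change has an electronic energy at B3LYP-D3(BJ)/def2-SVP in the gas phase of 1.9 kcal/mol above the minimum at the reactant end of the path, with 2.29 Å for B8-C6 (bond order 0.10), 1.59 Å for B8-C1 (0.85).

Where does the transition state lie? The transition state comes at 50% of the stretch of the path in which the bonds change. The blind forecast that the transition state would be central holds: the two forming and breaking bonds have made 51% of their change in bond order at the transition state, on average: by that measure (under 40% early, over 60% late) it is central; where it lies on the way, in per cent of the stretch, is another measure.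

At the boron, B8-C6 reaches half of its change at 47% of the stretch of the path in which the bonds change, and B8-C1 reaches half of its change at 51% of that stretch. Turning to the sequence of these two bonds, the blind forecast that the two bonds would change together along the path is left without a verdict here. The forecast that the path would run in one stage holds: along the path the bonds change in one stage.

How high is the transition state? The climb comes out as a barrier of 13.5 kcal/mol above the minimum at the reactant end of the path, in electronic energy at ωB97M-V/def2-TZVP//B3LYP-D3(BJ)/def2-SVP in the gas phase. Beside it stands a barrier of 13.4 kcal/mol above the minimum at the reactant end of the path, in electronic energy at B3LYP-D3(BJ)/def2-SVP in the gas phase. The blind forecast of 24.0 kcal/mol for the barrier in electronic energy above the minimum at the reactant end of the path at B3LYP-D3(BJ)/def2-SVP in the gas phase lies 10.6 kcal/mol over the calculated value.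

At the other limit of the stretch, attention returns to B8-C6 and B8-C1: the point at 100% of the stretch of the path in which the bonds change has an electronic energy at B3LYP-D3(BJ)/def2-SVP in the gas phase of 2.5 kcal/mol above the minimum at the reactant end of the path, with 1.59 Å for B8-C6 (bond order 0.86), 2.29 Å for B8-C1 (0.10). The point at 100% of that stretch is not the path's end: its energy stands 2.4 kcal/mol above the minimum at the product end of the path. The calculation gives a 0.1 kcal/mol reaction energy between the minima at the two ends of the path, in electronic energy at B3LYP-D3(BJ)/def2-SVP in the gas phase.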